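`O=C(C(F)(F)F)[C:9]1=[CH:1][CH2:4]O[CH2:7]1`

Three bonds are at stake, H4-H7, H4-C4 and C7-H7, in the step drawn as `O=C(C(F)(F)F)[C:9]1=[CH:1][CH2:4]O[CH2:7]1>>O=C(C(F)(F)F)[c:9]1[cH:1][cH:4]o[cH:7]1.[H][H]`. The step drawn here, read from left to right, is a loss of dihydrogen from a five-membered ring (a 1,4-elimination across the ring). The reactant is a five-membered ring of four carbons and one oxygen, with one carbon-carbon double bond, C9-C1, and a trifluoroacetyl group on C9: the carbonyl carbon attached to C9 carries the trifluoromethyl group. The ring oxygen joins C4 and C7, and each of these two carbons holds two hydrogens, H4 being one of those on C4 and H7 one of those on C7. C1 carries one hydrogen and C9 none. The product side has two molecules. One is a furan ring with the trifluoroacetyl group on C9, where C4 and C7 each hold one hydrogen. The other is dihydrogen, made of H4 and H7. The new bond is H4-H7, and H4-C4 and C7-H7 are gone. In the alternating bonds of the furan ring as drawn, C4-C1 rises to a double bond, C9-C7 rises to a double bond, and C1-C9 drops to a single bond. Only the level of the energy changes: the geometries are those of B3LYP-D3(BJ)/def2-SVP; by reaction energy is meant the difference between the separate, relaxed molecules of the two sides; electronic energies in the gas phase are used throughout. From B3LYP/def2-SVP to B3LYP-D3(BJ)/def2-SVP this step's reaction energy goes from 10.4 kcal/mol to 11.8 kcal/mol: a shift of +1.4 kcal/mol. Among the 210 steps counted for this class, the median shift is +1.7 kcal/mol, with eight of ten between +1.4 kcal/mol and +2.1 kcal/mol; this step is among those counted and lies at the lower end of that span. With a further step of this class in hand, add 1.7 kcal/mol to the value at B3LYP/def2-SVP, and the result estimates its reaction energy at B3LYP-D3(BJ)/def2-SVP, usually to within 0.4 kcal/mol (how far the span above reaches from its median); what the margin covers is the shift's spread among the counted steps, not the error of either level. Applied to this step, the rule turns 10.4 kcal/mol into 12.1 kcal/mol (plus 1.7 kcal/mol); the value computed at B3LYP-D3(BJ)/def2-SVP is 11.8 kcal/mol; the difference, 0.3 kcal/mol, is inside the margin.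

How often such an estimate holds was counted on some computed cases of the class; for further cases it may hold less often.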